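On seeing the two structures, the forecaster thought of a ring closure in which no bond has to break. The drawn molecules are `[O-:3][N+:5]#[C:8]C(F)(F)F` and `O=[N+]([O-])/[CH:4]=[CH:7]/C(F)(F)F`, and partner A is `[O-:3][N+:5]#[C:8]C(F)(F)F`, which bears O3, N5 and C8, and partner B is `O=[N+]([O-])/[CH:4]=[CH:7]/C(F)(F)F`, which bears C4 and C7. In partner A the trifluoromethyl group stands on C8, and O3 is the terminal oxygen with the formal negative charge. In partner B the nitro group stands on C4 and a second trifluoromethyl group on C7. The product `O=[N+]([O-])[C@H:4]1[O:3][N:5]=[C:8](C(F)(F)F)[C@@H:7]1C(F)(F)F` is a ring of five atoms as drawn, closed by two new bonds: C8-C7 forms and O3-C4 forms.

The forecaster reasoned that both molecules would be poor in electrons. It thought that the trifluoromethyl group would make C8 hungry for electrons, and that O3 would remain the giving end of partner A. In the forecaster's view the nitro group should be able to carry negative charge that gathers on C4 while the ring closes. The forecaster concluded that the carbon-carbon contact would be the tighter of the two at the saddle point, and that the oxygen-carbon contact would still be long. The forecaster judged that a reactive partner A meeting an activated alkene should have a low barrier. It reasoned that the gain of two new single bonds would release a great deal of energy, and that the transition state should therefore come early on the way.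

Now to the optimised saddle point, where the reacting atoms form a ring of five atoms and the path has a single stage. For the carbon-carbon contact the calculation finds a C8-C7 distance of 2.16 Å at the transition state, against a C8-C7 distance of 1.51 Å at the product end of the path. The blind forecast of 2.12 Å for C8-C7 at the transition state is 0.04 Å shorter than the calculated value and counts as a hit. The other contact comes out as an O3-C4 distance of 2.34 Å, and the closed ring has an O3-C4 distance of 1.42 Å at the product end of the path. On this second length, the blind forecast of 2.55 Å for O3-C4 at the transition state is 0.21 Å longer than the calculated value.

Lengths say where the atoms are; how much bonding there is needs another yardstick. A word on terms: by bond order is meant the Wiberg bond order in the IAO basis, by charge the IAO charge, at B3LYP-D3(BJ)/def2-SVP. By that yardstick the bond order of C8-C7 at the transition state, 0.32, is larger than that of O3-C4, 0.21. The bonds already present in the two molecules have also moved: the saddle point shows a bond order of 2.08 for C8-N5 at the transition state, a bond order of 1.57 for C7-C4 and a bond order of 1.49 for O3-N5. The computed structure also has a synchronicity of 0.80 at the transition state. Counting both new bonds, on average the two forming bonds stand at 27% of their change in bond order at the transition state. As to where the saddle point lies on the way, the blind forecast that the transition state would be early holds: this is an early transition state.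

How much charge passes between the two molecules? In the computed structure partner A has given up 0.05 e of charge at the transition state, and partner B has taken up 0.05 e of charge at the transition state. The frontier orbitals can be set beside this: the gap from the HOMO of partner B to the LUMO of partner A at B3LYP-D3(BJ)/def2-SVP, 7.7 eV, is larger than the gap from the HOMO of partner A to the LUMO of partner B at B3LYP-D3(BJ)/def2-SVP, 5.0 eV.

What remains is the height of the climb. The convention comes before the numbers: unless something else is named, an energy here is an electronic energy with zero-point energy at ωB97M-V/def2-TZVP on geometries from B3LYP-D3(BJ)/def2-SVP in the gas phase, and a barrier is counted from the separated molecules. The cost can be split into bending each molecule into its saddle-point shape and the pull between the bent molecules. In that split the 16.4 kcal/mol of electronic energy to distort partner A, the 6.1 kcal/mol of electronic energy to distort partner B and the electronic interaction energy of -17.5 kcal/mol between them add up to the barrier of 5.0 kcal/mol in electronic energy above the separated molecules at B3LYP-D3(BJ)/def2-SVP in the gas phase. Between the two molecules, the electronic distortion energy of partner A at B3LYP-D3(BJ)/def2-SVP in the gas phase, 16.4 kcal/mol, is larger than that of partner B, 6.1 kcal/mol. The closed ring lies at a reaction energy of -50.6 kcal/mol in electronic energy with zero-point energy between the separate, relaxed molecules of the two sides at ωB97M-V/def2-TZVP//B3LYP-D3(BJ)/def2-SVP in the gas phase. With the larger basis set and the zero-point energy included, the climb amounts to a barrier of 10.7 kcal/mol in electronic energy with zero-point energy above the separated molecules at ωB97M-V/def2-TZVP//B3LYP-D3(BJ)/def2-SVP in the gas phase. The blind forecast of 10.5 kcal/mol for the barrier in electronic energy with zero-point energy above the separated molecules at ωB97M-V/def2-TZVP//B3LYP-D3(BJ)/def2-SVP in the gas phase lies 0.2 kcal/mol under the calculated value and counts as a hit.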